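`COC(=O)[CH:7]=[N+:2]=[N-:5].CC[C:8]#[C:4]C>>CC[C:8]1=[C:4](C)[C@@H:7](C(=O)OC)[N:2]=[N:5]1`

`CC[CH:7]=[N+:2]=[N-:5].CC[C:8]#[C:4]C>>CC[C@H:7]1[N:2]=[N:5][C:8](CC)=[C:4]1C`

As drawn, from left to right, either reaction is a 1,3-dipolar cycloaddition of a diazo compound to an alkyne.

The one change between the two structures: the group on C7 of the diazo compound is a methoxycarbonyl group in the methoxycarbonyl member and an ethyl group in the ethyl member. Each diazo compound is a chain of three atoms, C7, N2 and N5, with C7 carrying one hydrogen and the varied group, N2 drawn with the positive charge and N5 with the negative one. Both members share the alkyne partner, an internal alkyne: C4 carries a methyl group, C8 carries an ethyl group, and C4-C8 is the triple bond. Two bonds form, C7-C4 and N5-C8. No bond breaks as drawn. C7-N2 drops to a single bond, and C4-C8 drops to a double bond. The varied group sits directly on a reacting atom: C7 is an end of the diazo chain and takes on the new bond to C4. Each product is a neutral five-membered ring of C7, N2, N5, C8 and C4, with a double bond between N2 and N5 and another between C4 and C8. In it, C7 is a saturated ring carbon and a stereocentre, bearing one hydrogen and the varied group.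

Each structure is the one optimised at B3LYP-D3(BJ)/def2-SVP, whatever the level of its energy; the zero of both barriers is the separated molecules; the barriers are given in electronic energy, in the gas phase; gaps of 1.0 kcal/mol or less are left uncalled.

At B3LYP/def2-SVP, the methoxycarbonyl member has a barrier of 24.8 kcal/mol and the ethyl member one of 21.1 kcal/mol: the two lie 3.7 kcal/mol apart, and the ethyl member has the lower barrier.

At B3LYP-D3(BJ)/def2-SVP the calculation gives 17.0 kcal/mol for the methoxycarbonyl member and 14.0 kcal/mol for the ethyl member: the ethyl member has the lower barrier, by 3.0 kcal/mol.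

Set against B3LYP/def2-SVP, B3LYP-D3(BJ)/def2-SVP moves the methoxycarbonyl member's barrier by -7.8 kcal/mol and the ethyl member's by -7.1 kcal/mol; taken as the ethyl member's barrier less the methoxycarbonyl member's, the gap is -3.7 kcal/mol at B3LYP/def2-SVP and -3.0 kcal/mol at B3LYP-D3(BJ)/def2-SVP, a move of 0.7 kcal/mol.

For the 407 pairs counted in this class, which 380 reactions make up, by size, the median move is 7.0 kcal/mol for a barrier and 0.7 kcal/mol for a gap, and eight gaps of ten move by 1.7 kcal/mol or less; 283 of the pairs have a gap that is called at B3LYP/def2-SVP: at B3LYP-D3(BJ)/def2-SVP the order is kept in 221 of these, turned round in 13 and too close to call in 49; the count takes in this pair too.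

If a further pair of this class is in question, the gap at B3LYP/def2-SVP stands for the gap at B3LYP-D3(BJ)/def2-SVP, give or take 1.7 kcal/mol in eight cases of ten; against a gap's 0.7 kcal/mol, a barrier's own median move is 7.0 kcal/mol: twice as much or more; none of these numbers says how accurate either level is.

Worked on this pair: a move of 0.7 kcal/mol, within the allowance of 1.7 kcal/mol; and the order stands: the lower barrier is the ethyl member's at B3LYP/def2-SVP and at B3LYP-D3(BJ)/def2-SVP.

How often such an estimate holds was counted on some computed cases of the class; for further cases it may hold less often.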